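A forecaster who sees only the structures starts from `[H]/N=[CH:7]/C.[H]/N=[C:3](C)/[N:6]=[N:5]\[H]>>[H]/N=[C:7](C)\[C:3](C)=N\[H].[H][H].[N:5]#[N:6]`. The forecaster thought at once that the nitrogen-nitrogen group on the imine carbon would be a built-in leaving unit. Partner A is `[H]/N=[CH:7]/C`, which bears H7 and C7, and partner B is `[H]/[N:5]=[N:6]\[C:3](C)=N\[H]`, which bears C3, N5, N6 and H5. The drawing can be read directly. C7 carries H7 and a methyl group, C3 carries a methyl group and N6, and N5 carries H5. Three bonds break: C7-H7, C3-N6 and N5-H5. Two bonds form: H5-H7 and C3-C7. The N6-N5 bond rises to a triple bond.

The forecaster reasoned that C3-N6 should give way once the nitrogen-nitrogen bond tightened. It reasoned that H5 would pass to H7 while the two imine carbons joined. The forecaster argued that making dinitrogen and dihydrogen should supply a strong driving force. That force should pull the transition state somewhat toward the reactant side. Against this, the forecaster reasoned that C7-H7 would have to be cleaved with no real activation, while the carbon-carbon bond was only partly made. The forecaster concluded that the step should still demand a serious climb despite the driving force. The forecaster expected C7-H7 to be stretched but unbroken at the transition state. N5-H5 should be stretched a little less, with the incipient dinitrogen helping. The forecaster pictured a geometry between reactant and product, and so called the transition state central.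

In the calculation, the reacting atoms form a ring of six: C7, H7, H5, N5, N6 and C3. Start with the hydrogen leaving C7, where the path runs from C7-H7 at 1.11 Å at the reactant end of the path to C7-H7 at 1.21 Å at the transition state. The forecast of 1.35 Å for C7-H7 is 0.14 Å longer than the calculated value. The other hydrogen to watch is H5, and its bond to N5 runs from N5-H5 at 1.06 Å at the reactant end of the path to N5-H5 at 1.18 Å at the transition state. The forecast of 1.25 Å for N5-H5 is 0.07 Å longer than the calculated value and counts as a hit. The two hydrogens show H5-H7 at 1.17 Å, set against H5-H7 at 0.76 Å at the product end of the path. The two carbons show C3-C7 at 1.87 Å at the transition state, set against C3-C7 at 1.51 Å at the product end of the path. The link to the departing nitrogen runs from C3-N6 at 1.48 Å at the reactant end of the path to C3-N6 at 2.05 Å at the transition state.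

Lengths give one view of the ring, and bond orders give another. The charges are IAO charges and the bond orders are of Wiberg's kind, in the IAO basis, at B3LYP-D3(BJ)/def2-SVP. On the way to dinitrogen, N6-N5 shows an N6-N5 bond order of 2.38 at the transition state. Along the path the bonds change in one stage. At C3, C3-C7 has made 53% of its change in bond order at the transition state, and C3-N6 has made 61% of its change in bond order. On the hydrogen side, H5-H7 has made 18% of its change in bond order, C7-H7 has made 29% of its change in bond order, and N5-H5 has made 28% of its change in bond order. On average the several forming and breaking bonds stand at 38% of their change in bond order. The blind forecast that the transition state would be central does not hold: the transition state is early.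

What does it cost to reach this shape? Unless something else is named, an energy here is an electronic energy at ωB97M-V/def2-TZVP on geometries from B3LYP-D3(BJ)/def2-SVP in the gas phase, and a barrier is counted from the separated molecules. For the bending and stretching of each molecule, the electronic distortion energy of partner B at B3LYP-D3(BJ)/def2-SVP in the gas phase, 57.8 kcal/mol, is larger than that of partner A, 19.8 kcal/mol. Once distorted, the partners meet with an electronic interaction energy of -22.1 kcal/mol between the two distorted partners at the transition state at B3LYP-D3(BJ)/def2-SVP in the gas phase. The whole step has a reaction energy in electronic energy between the separate, relaxed molecules of the two sides at ωB97M-V/def2-TZVP//B3LYP-D3(BJ)/def2-SVP in the gas phase that comes to -43.4 kcal/mol. The climb comes out first as a 55.6 kcal/mol barrier in electronic energy above the separated molecules at B3LYP-D3(BJ)/def2-SVP in the gas phase. The second figure for it is a 67.7 kcal/mol barrier in electronic energy above the separated molecules at ωB97M-V/def2-TZVP//B3LYP-D3(BJ)/def2-SVP in the gas phase. The blind forecast of 42.0 kcal/mol for the barrier in electronic energy above the separated molecules at ωB97M-V/def2-TZVP//B3LYP-D3(BJ)/def2-SVP in the gas phase lies 25.7 kcal/mol under the calculated value.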